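`C1CC[CH:7]=[N+:8]([O-:5])C1.C1COC([C:3]#[CH:1])O1`

Notes to self: read the drawing before anything else. One partner is the six-membered cyclic nitrone `[O-:5][N+:8]1=[CH:7]CCCC1`, with O5 on N8 and C7 as the ring carbon double-bonded to N8. The other partner is a terminal alkyne, with C1 as the end carbon carrying hydrogen and C3 as the inner carbon. In one member the alkyne is `[CH:1]#[C:3]C1OCCO1`, where the 1,3-dioxolan-2-yl group is joined to C3 through its acetal carbon, the ring carbon between two oxygens. In the other member it is `[CH:1]#[C:3]CC(=O)OC`, where C3 carries the (methoxycarbonyl)methyl group, a methylene that bears the ester group. The step, drawn for the 1,3-dioxolan-2-yl member: `C1CC[CH:7]=[N+:8]([O-:5])C1.C1COC([C:3]#[CH:1])O1>>C1CC[C@@H:7]2[N:8](C1)[O:5][C:3](C1OCCO1)=[CH:1]2`. Two bonds form, C7-C1 and O5-C3. The varied group stands on C3, an atom that gains a bond; nothing else differs.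

From the structures alone, the forecaster reasoned that neither group would conjugate with the triple bond. The ester group should pull on the alkyne only weakly through its saturated methylene link. The forecaster expected the acetal carbon to pull harder and to make C3 more receptive to the nucleophilic O5. Lone pairs on its oxygens should offset part of that gain through repulsion around C3. The forecaster concluded that the 1,3-dioxolan-2-yl member would have the lower barrier. The forecaster judged that the margin would be small with both groups saturated.

The level is ωB97M-V/def2-TZVP//B3LYP-D3(BJ)/def2-SVP in the gas phase, the energies are given in electronic energy and a barrier is counted from the complex of the two partners, unless something else is named. On the order of the two members, the blind forecast that the 1,3-dioxolan-2-yl member would have the lower barrier holds: the barrier in electronic energy above the complex of the two partners at ωB97M-V/def2-TZVP//B3LYP-D3(BJ)/def2-SVP in the gas phase for the 1,3-dioxolan-2-yl member, 15.8 kcal/mol, is lower than that for the (methoxycarbonyl)methyl member, 21.0 kcal/mol. The blind forecast of 1.3 kcal/mol for the gap by which the 1,3-dioxolan-2-yl member would lie below the other, both barriers taken in electronic energy above the complex of the two partners at ωB97M-V/def2-TZVP//B3LYP-D3(BJ)/def2-SVP in the gas phase, came out 3.9 kcal/mol too small. Put as the effect of the one change, the barrier in electronic energy above the complex of the two partners at ωB97M-V/def2-TZVP//B3LYP-D3(BJ)/def2-SVP in the gas phase of the 1,3-dioxolan-2-yl member lies 5.2 kcal/mol below that of the (methoxycarbonyl)methyl member.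

Now the two transition states, bond by bond. The group stands on C3. The bond to ask about next is O5-C3. O5-C3 at the transition state of the (methoxycarbonyl)methyl member, 2.08 Å, is shorter than that bond at the transition state of the 1,3-dioxolan-2-yl member, 2.12 Å. The other forming bond is C7-C1, at the end of the alkyne that carries hydrogen. C7-C1 at the transition state of the 1,3-dioxolan-2-yl member, 2.21 Å, is longer than that bond at the transition state of the (methoxycarbonyl)methyl member, 2.15 Å.

By bond order is meant the Wiberg bond order in the IAO basis, at B3LYP-D3(BJ)/def2-SVP. For the forming bonds in this pair, the two members are about the same in the mean share of their change in bond order that the two forming bonds have made and the synchronicity, all at the transition state. Placing the saddle point on the path, the transition state is early in both members.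

The path ends in the bicyclic product, `[CH:1]1=[C:3](C2OCCO2)[O:5][N:8]2CCCC[C@@H:7]12` for the 1,3-dioxolan-2-yl member and `COC(=O)C[C:3]1=[CH:1][C@H:7]2CCCC[N:8]2[O:5]1` for the (methoxycarbonyl)methyl member. The new ring has five atoms, fused to the old six-membered ring along C7-N8. For that end of the path, the reaction energy in electronic energy between the minima at the two ends of the path at ωB97M-V/def2-TZVP//B3LYP-D3(BJ)/def2-SVP in the gas phase for the (methoxycarbonyl)methyl member, -39.3 kcal/mol, is higher than that for the 1,3-dioxolan-2-yl member, -44.8 kcal/mol.

One more pair of barriers goes into these notes. The 1,3-dioxolan-2-yl member has a 14.2 kcal/mol barrier in electronic energy above the complex of the two partners at B3LYP-D3(BJ)/def2-SVP in the gas phase for the 1,3-dioxolan-2-yl member. The (methoxycarbonyl)methyl member has an 18.7 kcal/mol barrier in electronic energy above the complex of the two partners at B3LYP-D3(BJ)/def2-SVP in the gas phase for the (methoxycarbonyl)methyl member.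

Does the C7-C1 distance at the transition state go along with the barrier here?

In this pair the lower barrier in electronic energy above the complex of the two partners at ωB97M-V/def2-TZVP//B3LYP-D3(BJ)/def2-SVP in the gas phase goes with the longer C7-C1 distance at the transition state.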